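Start with the drawn reactant, `N[CH:8]1[CH2:1][CH:2]1[C-:7]=[NH2+:6]`. It is a three-membered carbon ring made of C8, C1 and C2. C8 carries an amino group, C1 is a plain methylene, and C2 carries a side chain: the formally negative carbon C7, which is drawn with a double bond to the formally positive nitrogen N6. The products are the enamine `N[CH:8]=[CH2:1]` and the amino alkyne `[C:7]([NH2:6])#[CH:2]`.

To get from one side to the other, the ring has to come apart at C2. C8-C2 breaks and C1-C2 breaks, so C2 leaves with its side chain. The remaining ring bond C8-C1 rises to a double bond. In the departing fragment, N6-C7 drops to a single bond, and C7 and C2 end up joined by the triple bond of the alkyne. At the saddle point the three ring carbons among the reacting atoms still form a ring, while the changes in the side chain lie outside it.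

Two ring bonds are given up and new multiple bonds are made in exchange. How high is the barrier for that trade? How do the two ends of the path compare in energy? And how does the answer depend on the level chosen?

A word on conventions before any energy: barriers are counted from the minimum at the reactant end of the path; unless something else is named they are given in electronic energy, in the gas phase, at B3LYP-D3(BJ)/def2-SVP. With the geometries found there, the calculation gives a reaction energy in electronic energy between the minima at the two ends of the path at B3LYP-D3(BJ)/def2-SVP in the gas phase that comes to 1.2 kcal/mol.

Now the barrier, level by level: keeping the structures of the saddle point and of the minima on both sides as B3LYP-D3(BJ)/def2-SVP gave them, the barrier in electronic energy above the minimum at the reactant end of the path in the gas phase is 35.3 kcal/mol at B3LYP-D3(BJ)/def2-SVP, 35.2 kcal/mol at B3LYP/def2-SVP, 42.3 kcal/mol at M06-2X/def2-TZVP and 44.5 kcal/mol at ωB97M-V/def2-TZVP.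

Take the dispersion term by itself: at B3LYP-D3(BJ)/def2-SVP, in electronic energy, the D3(BJ) dispersion term moves the barrier, counted from the minimum at the reactant end of the path, by 0.1 kcal/mol, which counts as about the same. For the same level without that term, the two ends of the path are separated by a reaction energy in electronic energy between the minima at the two ends of the path at B3LYP/def2-SVP//B3LYP-D3(BJ)/def2-SVP in the gas phase that comes to -0.2 kcal/mol.

Next comes the single point with another functional and a triple-zeta basis set: going from B3LYP-D3(BJ)/def2-SVP to M06-2X/def2-TZVP//B3LYP-D3(BJ)/def2-SVP, in electronic energy in the gas phase, raises the barrier, counted from the minimum at the reactant end of the path, by 7.0 kcal/mol. The energy balance there is a reaction energy in electronic energy between the minima at the two ends of the path at M06-2X/def2-TZVP//B3LYP-D3(BJ)/def2-SVP in the gas phase that comes to 1.3 kcal/mol.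

That leaves one level, and going from B3LYP-D3(BJ)/def2-SVP to ωB97M-V/def2-TZVP//B3LYP-D3(BJ)/def2-SVP, in electronic energy in the gas phase, raises the barrier, counted from the minimum at the reactant end of the path, by 9.2 kcal/mol. For the balance between reactant and the two fragments, the computed value is a reaction energy in electronic energy between the minima at the two ends of the path at ωB97M-V/def2-TZVP//B3LYP-D3(BJ)/def2-SVP in the gas phase that comes to 2.9 kcal/mol.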